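`[H]/N=[CH:1]/[N:9](C)[CH:4]=O`

The forecaster's first thought was that the formyl group would leave N9 while H1 shifts from C1 to the formyl carbon C4. It reasoned that the four reacting atoms would have to close a small ring at the transition state. The forecaster argued that a hydrogen shift across so small a ring should suffer from poor orbital overlap, so the barrier should be high.

What might soften the cost? The forecaster thought that the imine nitrogen on C1 could push electron density toward C1 as the hydrogen departs. It reasoned that the emerging cumulene should be a stable product and that this should take something off the barrier. To the forecaster the methyl group on N9 was a spectator that might help the new double bond at nitrogen a little. The forecaster judged the formyl carbon to be a reasonable place for a hydride-like hydrogen to land.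

What kept the guessed barrier up? The forecaster reasoned that a strong bond from carbon to hydrogen and an amide-type bond from carbon to nitrogen would both have to be given up. It expected the transition state to be late.

And the geometry? The forecaster pictured C1-H1 as clearly stretched, with H1 partly bonded to C4. It expected N9-C4 to be lengthened beyond an ordinary single bond but not wholly broken.

The structures themselves read as follows. The reactant is `[H]/N=[CH:1]/[N:9](C)[CH:4]=O`, and the products are `C[N:9]=[C:1]=N` and `O=[CH2:4]`. C1-H1 breaks, N9-C4 breaks, and C4-H1 forms. At the transition state H1, C1, N9 and C4 make up a ring of four atoms.

The data set of Grambow, Pattanaik and Green gives the saddle point and the energies at B97-D3/def2-mSVP: electronic energies in the gas phase, each side as the set optimised it, the molecules of a side together as one complex. Ours, at B3LYP-D3(BJ)/def2-SVP on the set's geometries, are the bond orders (Wiberg, IAO basis), the IAO charges and any energy named at that level. The set checked that the motion of the imaginary mode fits the bonds that change, and it reports no path followed down from the saddle point.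

How long is the bond that gives up the hydrogen? The optimised structures show a C1-H1 distance of 1.10 Å in the reactant and a C1-H1 distance of 1.63 Å at the transition state. On this length, the forecast of 1.45 Å for C1-H1 was 0.18 Å too short.

How long is the bond between nitrogen and the formyl carbon? Here the calculation has an N9-C4 distance of 1.39 Å in the reactant and an N9-C4 distance of 1.69 Å at the transition state. The forecast of 1.95 Å for N9-C4 was 0.26 Å too long.

Where does the hydrogen sit between its two carbons? At the saddle point, C4-H1 at the transition state, 1.31 Å, is shorter than C1-H1, 1.63 Å. For reference, the new bond has a C4-H1 distance of 1.12 Å in the products' complex.

What do the bond orders say of the two breaking bonds? In the Wiberg analysis, the bond order of C1-H1 at the transition state, 0.25, is smaller than that of N9-C4, 0.62. The bond between N9 and C1 carries an N9-C1 bond order of 1.45 at the transition state.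

How do the charges on the hydrogen and its old carbon compare between the two pictures? H1 carries a charge of 0.11 e on H1 in the reactant and a charge of 0.01 e on H1 at the transition state. C1 carries a charge of 0.12 e on C1 in the reactant and a charge of 0.32 e on C1 at the transition state.

How far has each bond come? In shares of the change, C1-H1 stands at 72% of its change in bond order, and N9-C4 stands at 48% of its change in bond order. At the transition state, C1-H1 is further along than N9-C4. For the new bond, C4-H1 stands at 62% of its change in bond order at the transition state. The evenness of the three is expressed by a synchronicity of 0.89 at the transition state. The mode that carries the change has a single imaginary frequency of 1011i cm-1.

Where does that place the saddle point? On average the three forming and breaking bonds stand at 61% of their change in bond order at the transition state. On its position, the blind forecast that the transition state would be late holds: the saddle point is late.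

What of the energies? The two sides differ by a reaction energy that comes to 34.8 kcal/mol. The back reaction faces a 40.5 kcal/mol reverse barrier above the products' complex.

How high is the forward climb? The data set has a barrier of 75.3 kcal/mol above the reactant. Against that number, the blind forecast of 58.0 kcal/mol for the barrier was 17.3 kcal/mol too low.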